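`FC(F)[C:8]#[C:7][CH2:6][O:1][CH:2]=[CH2:3]`

A difluoromethyl group sits on C8, one end of the carbon-carbon triple bond. The other end of that triple bond, C7, carries the methylene carbon C6, and C6 is tied through the ether oxygen O1 to a vinyl group made up of C2 and its terminal methylene C3. C2 bears one hydrogen, while C3 and C6 bear two each. C8 bears no hydrogen, and its neighbours are C7 and the carbon of the difluoromethyl group, which bears the two fluorines and one hydrogen. The step as drawn is `FC(F)[C:8]#[C:7][CH2:6][O:1][CH:2]=[CH2:3]>>FC(F)[C:8]([CH2:3][CH:2]=[O:1])=[C:7]=[CH2:6]`. As drawn, from left to right, this step is a propargyl Claisen-type [3,3]-sigmatropic rearrangement to an allene.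

One molecule stands on the left and one on the right. The carbon-oxygen bond O1-C6 breaks, and this is the one link between the propargyl part and the vinyl part of the reactant. C3-C8 forms, joining the vinyl end to the alkyne end that bears the difluoromethyl group. The four other bonds of the chain change order: C2-O1 rises to a double bond, C3-C2 drops to a single bond, C6-C7 rises to a double bond, and C7-C8 drops from a triple to a double bond. At the saddle point the reacting atoms form a ring of six atoms: O1, C2, C3, C8, C7 and C6. New in the product are an aldehyde at C2, with O1 as its oxygen, and an allene running through C6, C7 and C8. C8 now bears the difluoromethyl group and the methylene C3, and C6 is a terminal methylene.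

Both barriers are electronic energies in the gas phase, counted from the reactant at its lowest located minimum, on geometries from B3LYP-D3(BJ)/def2-SVP. +0.8 kcal/mol: by so much this step's barrier moves from B3LYP-D3(BJ)/def2-SVP, 23.7 kcal/mol, to B3LYP-D3(BJ)/def2-TZVP, 24.5 kcal/mol. Of its class 112 steps are computed alike: for them that move has a median of -1.1 kcal/mol, and eight of ten lie between -1.8 kcal/mol and +0.3 kcal/mol: this step lies over the upper end of that span. In eight of ten or more of these steps the class's median, added to the barrier at B3LYP-D3(BJ)/def2-SVP, gave the barrier at B3LYP-D3(BJ)/def2-TZVP to within 1.4 kcal/mol: on a next step of the class computed alike allow for that much. On this step itself 23.7 kcal/mol with the median added gives 22.6 kcal/mol, 1.9 kcal/mol from the 24.5 kcal/mol at B3LYP-D3(BJ)/def2-TZVP: outside that allowance; without the median added the miss is 0.8 kcal/mol; this step is one of the 112 steps counted.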